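In `CC[C:7]#[C:6][CH2:3][O:9][S:4]CC(=O)OC` an ethyl group sits on C7, the outer carbon of the alkyne, and the inner alkyne carbon C6 is joined to the methylene carbon C3. C3 bears O9, which is singly bonded to S4, and S4 carries a methylene group that leads on to a methyl ester. The reactant is an open chain with an alkyne toward one end, an ester at the other, and an oxygen-sulfur link between them. One step turns it into an isomer: C7-S4 forms and C3-O9 breaks. At the transition state the reacting atoms form a ring of five atoms, made up of C7, C6, C3, O9 and S4. The product, `CC[C:7](=[C:6]=[CH2:3])[S@@:4](CC(=O)OC)=[O:9]`, is an allene, with a run of double bonds from C3 through C6 to C7: C6-C3 rises to a double bond, and C7-C6, a triple bond in the reactant, is a double bond here. C7 now bears sulfur, and C3 is a methylene end with no oxygen on it. O9-S4 rises to a double bond, which makes S4 a sulfoxide sulfur.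

A card (a summary in numbers, counted over reactions of one class) of this reaction's class rests on 35 reactions that we have computed ourselves; each is, as drawn, a [2,3]-sigmatropic rearrangement of a propargylic sulfenate to an allenyl sulfoxide; these reactions all start from a propargylic methanesulfenate with a group on the alkyne's end carbon or the carbon that bears oxygen, or a propargylic sulfenate with a group on the alkyne's end carbon and a CH2 group on sulfur. The setting: electronic energy, ωB97M-V/def2-TZVP//B3LYP-D3(BJ)/def2-SVP, the gas phase; a barrier is measured from the minimum at the reactant end of the path. On the card the middle eight tenths of the barriers run from 15.6 kcal/mol to 23.9 kcal/mol, around a median of 22.0 kcal/mol. For a member left out, the estimate by the others' median lies 1.9 kcal/mol from its calculated barrier on the mean; it comes within two kcal/mol for 74% of the members. For this reaction the estimate, the median of the other members, is 22.0 kcal/mol. This reaction's calculated barrier is 22.7 kcal/mol. This barrier lies inside the span in which eight of ten of the card's barriers lie. The estimate missed by 0.7 kcal/mol, too low; that is smaller than the card's mean error of 1.9 kcal/mol. At the saddle point, C7-S4: between 2.08 Å and 2.57 Å in eight of ten of the card's reactions, 2.31 Å by the card's estimate, 2.33 Å in the calculation; C3-O9: between 1.77 Å and 1.97 Å in eight of ten of the card's reactions, 1.92 Å by the card's estimate, 2.05 Å in the calculation.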